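You asked how high the barrier of this step is, and what "the barrier" means when several numbers can be quoted for it.

Let us start with what is drawn: `C[Se@:6](=[O:4])[C:2]1(C#N)CCC[CH2:7]1>>C[Se:6][OH:4].N#C[C:2]1=[CH:7]CCC1`. C2 is a ring carbon that carries the cyano group and the selenium atom Se6. Se6 bears a methyl group and the oxygen O4. The neighbouring ring carbon C7 carries H7. The carbon ring has five atoms.

As drawn, from left to right, this step is a selenoxide syn elimination.

The bonds C2-Se6 and H7-C7 break, H7-O4 forms, C7-C2 rises to a double bond and Se6-O4 drops to a single bond. At the transition state the reacting atoms form a ring of five atoms.

From these structures the forecaster expected an easy step. It reasoned that the bond from selenium to C2 should be weak. It thought the cyano group should stabilize the new double bond at C2 and help that carbon release selenium. It expected the five-membered ring to bring H7 and O4 within easy reach. On the whole step the forecaster reasoned that the new oxygen-hydrogen bond and the new carbon-carbon pi bond should repay the lost selenium-carbon bond. It expected cyano conjugation in the product to make the step clearly exothermic.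

Now we need an energy. Unless something else is named, an energy here is an electronic energy at ωB97M-V/def2-TZVP on geometries from B3LYP-D3(BJ)/def2-SVP in the gas phase and a barrier is counted from the reactant at its lowest located minimum. The climb to the transition state comes out as a barrier of 26.7 kcal/mol at ωB97M-V/def2-TZVP//B3LYP-D3(BJ)/def2-SVP in the gas phase, in electronic energy, above the reactant at its lowest located minimum. The blind forecast of 18.0 kcal/mol for the barrier in electronic energy above the reactant at its lowest located minimum at ωB97M-V/def2-TZVP//B3LYP-D3(BJ)/def2-SVP in the gas phase came out 8.7 kcal/mol too low.

Next we change the kind of energy. Zero-point energy comes in with a barrier of 23.3 kcal/mol at ωB97M-V/def2-TZVP//B3LYP-D3(BJ)/def2-SVP in the gas phase, in electronic energy with zero-point energy, above the reactant at its lowest located minimum. Enthalpy comes next, with a barrier of 23.1 kcal/mol at ωB97M-V/def2-TZVP//B3LYP-D3(BJ)/def2-SVP in the gas phase, in enthalpy, above the reactant at its lowest located minimum. Free energy brings a barrier of 23.3 kcal/mol at ωB97M-V/def2-TZVP//B3LYP-D3(BJ)/def2-SVP in the gas phase, in free energy (harmonic, 1 atm), above the reactant at its lowest located minimum.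

Grimme's treatment of low modes gives each vibration an entropy between that of a harmonic oscillator and that of a free rotor, closer to the rotor the softer the vibration, while zero-point energy and enthalpy stay harmonic. That treatment yields a barrier of 23.2 kcal/mol at ωB97M-V/def2-TZVP//B3LYP-D3(BJ)/def2-SVP in the gas phase, in free energy (low modes after Grimme, 1 atm), above the reactant at its lowest located minimum.

The standard state is the last change of kind. The harmonic treatment then has a barrier of 23.3 kcal/mol at ωB97M-V/def2-TZVP//B3LYP-D3(BJ)/def2-SVP in the gas phase, in free energy (harmonic, 1 M), above the reactant at its lowest located minimum. The low-mode treatment then has a barrier of 23.2 kcal/mol at ωB97M-V/def2-TZVP//B3LYP-D3(BJ)/def2-SVP in the gas phase, in free energy (low modes after Grimme, 1 M), above the reactant at its lowest located minimum.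

The count can also start from the minimum at the reactant end of the path, and the calculation there has a barrier of 26.7 kcal/mol at ωB97M-V/def2-TZVP//B3LYP-D3(BJ)/def2-SVP in the gas phase, in electronic energy, above the minimum at the reactant end of the path.

Where does the step lead? The step has a reaction energy of -6.3 kcal/mol at ωB97M-V/def2-TZVP//B3LYP-D3(BJ)/def2-SVP in the gas phase, in electronic energy, between the minima at the two ends of the path. The same step has a reaction energy of -9.5 kcal/mol at B3LYP-D3(BJ)/def2-SVP in the gas phase, in electronic energy, between the minima at the two ends of the path. The step also shows a reaction energy of -0.7 kcal/mol at ωB97M-V/def2-TZVP//B3LYP-D3(BJ)/def2-SVP in the gas phase, in electronic energy, between the separate, relaxed molecules of the two sides. The blind forecast of -15.0 kcal/mol for the reaction energy in electronic energy between the separate, relaxed molecules of the two sides at ωB97M-V/def2-TZVP//B3LYP-D3(BJ)/def2-SVP in the gas phase came out 14.3 kcal/mol too low.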